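The difluoromethyl member is drawn as `FC(F)[C:6]1=[CH:10][C:8](=[O:5])[C:9](=[O:2])[O:4]1>>FC(F)[C:6]([CH:10]=[C:8]=[O:5])=[O:4].[C-:9]#[O+:2]` and the isopropyl member as `CC(C)[C:6]1=[CH:10][C:8](=[O:5])[C:9](=[O:2])[O:4]1>>CC(C)[C:6]([CH:10]=[C:8]=[O:5])=[O:4].[C-:9]#[O+:2]`. Taken from left to right as drawn, the one reaction is a loss of carbon monoxide from a furan-2,3-dione to an alpha-oxoketene and so is the other.

The single change between the two structures is the group on C6: a difluoromethyl group in the difluoromethyl member, an isopropyl group in the isopropyl member. The left-hand side of each reaction holds one molecule, a five-membered ring of C6, C10, C8, C9 and O4, with O5 on C8 and O2 on C9. The right-hand side holds two molecules: an open chain of O4, C6, C10, C8 and O5, and carbon monoxide, made up of C9 and O2. The changes in the bonds are the same in both members. O4-C9 and C9-C8 break. O4-C6 rises to a double bond, and so does C8-C10, while C10-C6 drops to a single bond. C9-O2, drawn double on the left-hand side, is drawn triple on the right-hand side. On each side the changed group is bonded to C6, an atom whose bonds to O4 and C10 change, so it sits on a reacting atom. C9, the carbon shared by the two broken bonds, lies two bonds from C6 by way of O4. On the right-hand side the group belongs to the open chain, and carbon monoxide carries none.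

Both reaction energies are defined alike: the difference between the separate, relaxed molecules of the two sides, with the left-hand side subtracted; reaction energies are ranked with their signs, the more negative being the lower, and not ranked at 1.0 kcal/mol or less apart; the same structures, those optimised in the gas phase, are used in both media; the four reaction energies are electronic energies, computed at B3LYP-D3(BJ)/def2-SVP. The difluoromethyl member's reaction energy in the gas phase amounts to 16.5 kcal/mol, the isopropyl member's to 21.6 kcal/mol, so that the difluoromethyl member lies 5.1 kcal/mol lower. Taken in a conductor-like polarizable continuum model of acetonitrile, the reaction energy is 18.0 kcal/mol in the difluoromethyl member's case and 23.3 kcal/mol in the isopropyl member's: the difluoromethyl member is lower in reaction energy by 5.3 kcal/mol. Subtracting the difluoromethyl member's reaction energy from the isopropyl member's gives the energy of a formal exchange: the isopropyl member's reaction forwards, the difluoromethyl member's backwards. Between the gas phase and the conductor-like model of acetonitrile the shifts in reaction energy are +1.5 kcal/mol for the difluoromethyl member, +1.7 kcal/mol for the isopropyl member; the difference was +5.1 kcal/mol and becomes +5.3 kcal/mol: a change of 0.2 kcal/mol. For 341 pairs from 235 reactions of the class, a pair's difference changes by a median of 0.4 kcal/mol, against 1.7 kcal/mol for a reaction energy alone, both as sizes; in eight pairs out of ten the change is 1.0 kcal/mol or less; for the 196 pairs that can be ranked in the gas phase, the ranking in the conductor-like model of acetonitrile is the same in 185, reversed in 1 and too close to call in 10; this pair was itself counted. If the pair is a new one of this class, take the difference as it stands in the gas phase and use that value in the conductor-like model of acetonitrile: eight pairs out of ten stay within 1.0 kcal/mol; in 185 of the 196 ranked pairs the lower member stays the same; for a single reaction energy the median shift is 1.7 kcal/mol, two times the difference's 0.4 kcal/mol or more; what is measured is the change of medium, not the error of the continuum model. The rule, applied to this pair, misses by 0.2 kcal/mol, within the 1.0 kcal/mol allowed; and the difluoromethyl member keeps the lower reaction energy from the gas phase to the conductor-like model of acetonitrile.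

How often such an estimate holds was counted on some computed cases of the class; for further cases it may hold less often.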